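`C=[C:3]([CH:9]=[O:1])[CH:4]=O`

The ring of four atoms in which the bonds change, C3, C9, O1 and C4 at the saddle point, belongs to this reaction: `C=[C:3]([CH:9]=[O:1])[CH:4]=O>>C=[C:3]=[CH:9][O:1][CH:4]=O`. A carbon-oxygen bond forms, a carbon-carbon bond breaks, a carbon-carbon single bond becomes a double bond and a carbon-oxygen double bond becomes a single bond: this step and the other members of its class, steps that start from one molecule, taken from two public data sets and computed anew, share this pattern of bonds. For the class it counts which bonds change and which of them share an atom, nothing else in the molecule; no member has more than 10 non-hydrogen atoms. The reactant is a small dialdehyde. Its central carbon, C3, carries a methylene end through a double bond and two formyl groups through single bonds, those of C9 and C4. C9 bears one hydrogen and a double bond to O1; C4 bears one hydrogen and a double bond to an oxygen with no label. In the step O1, the oxygen of one formyl group, becomes attached to the carbon of the other as C4-O1 forms. C3-C4 breaks, and C4 with its hydrogen and its oxygen is lost from C3. C3-C9 rises to a double bond, and C9-O1 drops to a single bond. New in the product, an allenyl formate, is a run of three carbons joined by two double bonds with C3 at its centre; C9 now bears its hydrogen and O1 by single bonds, and O1 links C9 to C4, the carbon of the formate group. In this class one molecule passes through the saddle point; level, geometries and harmonic frequencies: B3LYP-D3(BJ)/def2-SVP, gas phase; both barriers count from the minimum at the reactant end of the path. To the electronic barrier is added the change in zero-point energy, the energy that a molecule's vibrations keep even at absolute zero. -1.5 kcal/mol: that is the correction of this step, whose barrier is 58.5 kcal/mol in electronic energy and 57.0 kcal/mol with zero-point energy. 244 steps of the class are counted: their median correction is -2.4 kcal/mol, and four of five run from -3.3 kcal/mol to -1.3 kcal/mol; this step's correction lies inside that range. With only the electronic barrier of a further step in hand: take off 2.4 kcal/mol, keep 1.1 kcal/mol as margin; at least four of five counted steps lay inside. Here: 58.5 kcal/mol less 2.4 kcal/mol leaves 56.1 kcal/mol, against 57.0 kcal/mol computed: 0.9 kcal/mol apart, inside the margin.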